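`COC[C:4]1=[CH:3][C@H:1](c2ccccc2)[N:7]=[N:2][CH2:8]1`

C1-N7 and C8-N2 are the bonds that have to break in the reaction as drawn: `COC[C:4]1=[CH:3][C@H:1](c2ccccc2)[N:7]=[N:2][CH2:8]1>>COC[C:4](/[CH:3]=[CH:1]\c1ccccc1)=[CH2:8].[N:7]#[N:2]`. As drawn, from left to right, this step is a retro-Diels-Alder loss of dinitrogen from a 3,6-dihydropyridazine to a diene. The left side is one molecule, a six-membered ring with two adjacent nitrogen atoms. Inside it, N2 and N7 share a double bond, as do C3 and C4. The phenyl group sits on C1, which also carries one hydrogen and is a stereocentre as drawn. The methoxymethyl group sits on C4, and C8 is a methylene carbon. The right side is two molecules: dinitrogen `[N:7]#[N:2]` and the open-chain diene `[CH2:8]=[C:4](/[CH:3]=[CH:1]\c1ccccc1)COC`. Cutting C1-N7 and C8-N2 opens the ring at two places and frees the two nitrogen atoms from the carbon chain C1, C3, C4, C8. No pair of atoms that stands apart on the left is bonded on the right. In dinitrogen, N2-N7 rises to a triple bond. In the diene, C1-C3 rises to a double bond, C4-C8 rises to a double bond, and C3-C4 drops to a single bond. C8 is now the methylene end of the diene, and C1 is the end that bears the phenyl group. The stereocentre at C1 is gone, and the drawing places the phenyl group and C4 on the same side of the double bond between C1 and C3. Geometries, harmonic frequencies and energies are all computed at B3LYP-D3(BJ)/def2-SVP in the gas phase; a reaction energy here is the product side's energy less the reactant side's, taken between the separate, relaxed molecules of the two sides; in this class one molecule becomes two. In electronic energy the reaction energy is -30.8 kcal/mol, with zero-point energy -34.0 kcal/mol: this step's correction comes to -3.2 kcal/mol. Splitting one molecule into two turns some vibrations into free motion; each vibration holds zero-point energy even at absolute zero, and the product side carries less of that energy. Over all 8,144 computed steps in which one molecule becomes two, whatever their class, none larger than 24 non-hydrogen atoms, around a median of -3.8 kcal/mol, four in five of the corrections lie from -5.0 kcal/mol to -2.4 kcal/mol; for any such step of a class not counted here: take 3.8 kcal/mol off its electronic reaction energy; margin 1.4 kcal/mol. The 345 steps counted for this class have their median correction at -4.0 kcal/mol, and four in five of the corrections lie between -4.3 kcal/mol and -3.7 kcal/mol; the step told here stands over that range. The finer rule puts the reaction energy with zero-point energy of a further step of the class at its electronic reaction energy less 4.0 kcal/mol, margin 0.3 kcal/mol, that range's farthest reach from its median; the two margins come from how far the corrections scatter; the error of the level itself is in neither. The coarser rule, worked on this step, gives -34.6 kcal/mol where the calculation has -34.0 kcal/mol: 0.6 kcal/mol apart, inside the coarser rule's margin of 1.4 kcal/mol. With the class's median instead, -30.8 kcal/mol less 4.0 kcal/mol makes -34.8 kcal/mol, 0.8 kcal/mol away from the computed -34.0 kcal/mol, outside the class's margin of 0.3 kcal/mol; on this step the rule by the count of molecules is the closer of the two.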